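Let us start with the bonds you have to make and break in this step: `CO/[CH:2]=[CH:5]/[CH:4]=[CH2:7].CO/[CH:8]=[CH:3]/C=O>>CO[C@@H:2]1[CH:5]=[CH:4][CH2:7][C@H:8](OC)[C@H:3]1C=O`. Two new bonds have to appear, C7-C8 and C2-C3. Trace the product ring and you pass through C2, C5, C4, C7, C8 and C3, six atoms. Nothing in the drawing breaks outright: C7-C4, C5-C2 and C8-C3 each drop to a single bond, and C4-C5 rises to a double bond. The methoxy groups stay on C2 and C8, and the formyl group stays on C3. As drawn, from left to right, this step is a Diels-Alder reaction. The saddle point we are discussing is exo, and its reacting atoms form a ring of six.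

So how high is the barrier? And what do you actually mean by "the barrier" of this one saddle point? You need a convention before you can quote anything. Unless the sentence names something else, read every energy as electronic energy at ωB97M-V/def2-TZVP on geometries from B3LYP-D3(BJ)/def2-SVP in the gas phase and every barrier as measured from the separated molecules. On that convention, the calculation gives a barrier of 22.6 kcal/mol at ωB97M-V/def2-TZVP//B3LYP-D3(BJ)/def2-SVP in the gas phase, in electronic energy, above the separated molecules.

Now keep the saddle point and change the kind of energy, one term at a time. Zero-point energy is the vibrational energy that a molecule keeps even at absolute zero. With that term included, you reach a barrier of 23.9 kcal/mol at ωB97M-V/def2-TZVP//B3LYP-D3(BJ)/def2-SVP in the gas phase, in electronic energy with zero-point energy, above the separated molecules. Move on to enthalpy and you have a barrier of 23.3 kcal/mol at ωB97M-V/def2-TZVP//B3LYP-D3(BJ)/def2-SVP in the gas phase, in enthalpy, above the separated molecules. What about free energy? The harmonic treatment comes to a barrier of 36.9 kcal/mol at ωB97M-V/def2-TZVP//B3LYP-D3(BJ)/def2-SVP in the gas phase, in free energy (harmonic, 1 atm), above the separated molecules. Change the treatment of the low modes and you read a barrier of 37.6 kcal/mol at ωB97M-V/def2-TZVP//B3LYP-D3(BJ)/def2-SVP in the gas phase, in free energy (low modes after Grimme, 1 atm), above the separated molecules. Next, turn to the standard state. The harmonic treatment now stands at a barrier of 35.0 kcal/mol at ωB97M-V/def2-TZVP//B3LYP-D3(BJ)/def2-SVP in the gas phase, in free energy (harmonic, 1 M), above the separated molecules. The low-mode treatment stands at a barrier of 35.7 kcal/mol at ωB97M-V/def2-TZVP//B3LYP-D3(BJ)/def2-SVP in the gas phase, in free energy (low modes after Grimme, 1 M), above the separated molecules.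

What happens if you keep the geometries and change the level instead? In the calculation, on the geometries optimised at B3LYP-D3(BJ)/def2-SVP, the saddle point's and those of the minima on both sides, the barrier in electronic energy above the separated molecules in the gas phase comes to 15.2 kcal/mol at B3LYP-D3(BJ)/def2-SVP, 24.3 kcal/mol at B3LYP/6-31G(d), 19.6 kcal/mol at B3LYP-D3(BJ)/def2-TZVP, 22.0 kcal/mol at M06-2X/def2-TZVP and 22.6 kcal/mol at ωB97M-V/def2-TZVP. Now take each level in turn against the level of the geometries. With B3LYP-D3(BJ)/def2-SVP as the reference, B3LYP/6-31G(d)//B3LYP-D3(BJ)/def2-SVP gives a barrier, counted from the separated molecules, that is 9.1 kcal/mol higher, in electronic energy in the gas phase. For the larger basis set, with B3LYP-D3(BJ)/def2-SVP as the reference, B3LYP-D3(BJ)/def2-TZVP//B3LYP-D3(BJ)/def2-SVP gives a barrier, counted from the separated molecules, that is 4.4 kcal/mol higher, in electronic energy in the gas phase. And for the other functional, with B3LYP-D3(BJ)/def2-SVP as the reference, M06-2X/def2-TZVP//B3LYP-D3(BJ)/def2-SVP gives a barrier, counted from the separated molecules, that is 6.8 kcal/mol higher, in electronic energy in the gas phase.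

Where does the step lead once the ring is closed? The step shows a -22.4 kcal/mol reaction energy at B3LYP-D3(BJ)/def2-SVP in the gas phase, in electronic energy, between the minima at the two ends of the path. The step has a -27.6 kcal/mol reaction energy at ωB97M-V/def2-TZVP//B3LYP-D3(BJ)/def2-SVP in the gas phase, in electronic energy, between the minima at the two ends of the path.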